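On the left of `C=C[N:4]=[N+:9]=[N-:3].CCO[C:2](C)=[CH2:6]>>C=C[N:4]1[N:9]=[N:3][CH2:6][C@:2]1(C)OCC`, a vinyl group sits on N4 of the azide, and C2 of the alkene carries an ethoxy group and a methyl group, while C6 at the other end of that double bond is a bare methylene end. N9 stands in the middle of the three nitrogens, and N3 is the terminal one. As drawn, from left to right, this step is a 1,3-dipolar cycloaddition of an azide to an alkene. The new bonds are N4-C2 and N3-C6. The product `C=C[N:4]1[N:9]=[N:3][CH2:6][C@:2]1(C)OCC` holds a five-membered ring of N4, N9, N3, C6 and C2, and C2 keeps the ethoxy group and the methyl group.

The forecaster reasoned that the ethoxy group pushes electron density onto C6. It reasoned that N3 should accept that density and that N4 should bond to C2. The forecaster argued that this match of polarities should keep the barrier down. The vinyl group on N4 should make the azide a little less reactive, and that should push the barrier up. The new quaternary centre at C2 should add a cost as well. The forecaster reasoned that two new sigma bonds should more than repay one pi bond of the alkene and one of the azide. It expected the lost conjugation between the alkene and the ether oxygen to trim that gain, along with the cost at C2.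

How high is the climb to that ring? Unless something else is named, barriers are counted from the separated molecules and given in electronic energy, in the gas phase, at ωB97M-V/def2-TZVP//B3LYP-D3(BJ)/def2-SVP. The calculation gives a 21.8 kcal/mol barrier in electronic energy above the separated molecules at ωB97M-V/def2-TZVP//B3LYP-D3(BJ)/def2-SVP in the gas phase. The blind forecast of 17.0 kcal/mol for the barrier in electronic energy above the separated molecules at ωB97M-V/def2-TZVP//B3LYP-D3(BJ)/def2-SVP in the gas phase proved 4.8 kcal/mol too low.

Zero-point energy is the vibrational energy that a molecule keeps even in its lowest vibrational state. With that term included, the step shows a 22.9 kcal/mol barrier in electronic energy with zero-point energy above the separated molecules at ωB97M-V/def2-TZVP//B3LYP-D3(BJ)/def2-SVP in the gas phase. Enthalpy brings a 22.3 kcal/mol barrier in enthalpy above the separated molecules at ωB97M-V/def2-TZVP//B3LYP-D3(BJ)/def2-SVP in the gas phase. The next kind is free energy, with a 35.6 kcal/mol barrier in free energy (harmonic, 1 atm) above the separated molecules at ωB97M-V/def2-TZVP//B3LYP-D3(BJ)/def2-SVP in the gas phase. Treating the low modes after Grimme leads to a 36.3 kcal/mol barrier in free energy (low modes after Grimme, 1 atm) above the separated molecules at ωB97M-V/def2-TZVP//B3LYP-D3(BJ)/def2-SVP in the gas phase. The standard state comes last, with a 34.4 kcal/mol barrier in free energy (low modes after Grimme, 1 M) above the separated molecules at ωB97M-V/def2-TZVP//B3LYP-D3(BJ)/def2-SVP in the gas phase and, for the harmonic treatment, a 33.7 kcal/mol barrier in free energy (harmonic, 1 M) above the separated molecules at ωB97M-V/def2-TZVP//B3LYP-D3(BJ)/def2-SVP in the gas phase.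

The count can also start at the complex of the two partners, the minimum at the reactant end of the path. From that minimum comes a 24.2 kcal/mol barrier in electronic energy above the complex of the two partners at ωB97M-V/def2-TZVP//B3LYP-D3(BJ)/def2-SVP in the gas phase. For free energy this zero carries a 26.1 kcal/mol barrier in free energy (low modes after Grimme, 1 M) above the complex of the two partners at ωB97M-V/def2-TZVP//B3LYP-D3(BJ)/def2-SVP in the gas phase.

The path ends at the ring. The step has a reaction energy of -31.0 kcal/mol in electronic energy between the separate, relaxed molecules of the two sides at ωB97M-V/def2-TZVP//B3LYP-D3(BJ)/def2-SVP in the gas phase. The blind forecast of -29.0 kcal/mol for the reaction energy in electronic energy between the separate, relaxed molecules of the two sides at ωB97M-V/def2-TZVP//B3LYP-D3(BJ)/def2-SVP in the gas phase proved 2.0 kcal/mol too high, which counts as a hit. The path has a reaction energy of -28.6 kcal/mol in electronic energy between the minima at the two ends of the path at ωB97M-V/def2-TZVP//B3LYP-D3(BJ)/def2-SVP in the gas phase.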